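We begin at the reactant end of the path, with every bond as drawn on the left of the arrow: `C/[CH:8]=[O+:4]/[O-:1].O=C[C:2](Cl)=[CH2:3]>>C[C@@H:8]1[O:4][O:1][C@@:2](Cl)(C=O)[CH2:3]1`. The step drawn here, read from left to right, is a 1,3-dipolar cycloaddition of a carbonyl oxide to an alkene.

Let us take the left side slowly, atom by atom. In `C/[CH:8]=[O+:4]/[O-:1]`, C8 carries a methyl group and a hydrogen and is double-bonded to O4. O4 carries the formal positive charge and is bonded to O1, which carries the formal negative charge. In `O=C[C:2](Cl)=[CH2:3]`, C2 holds a chlorine and a formyl group and is double-bonded to C3, a methylene end.

Now the right side. The drawn product `C[C@H:8]1[CH2:3][C@:2](Cl)(C=O)[O:1][O:4]1` holds a ring of five atoms, with two oxygens side by side in it. Tracing the labels round that ring, we go from C8 to O4, to O1, to C2, to C3, and back to C8. Two bonds form: C8-C3 and O1-C2. C8-O4 drops to a single bond, and C3-C2 drops to a single bond. The chlorine and the formyl group stay on C2, and the methyl group stays on C8. The transition state on this path is exo, with the formyl group as the reference group, and s-cis.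

For what comes next, barriers are counted from the complex of the two partners; unless something else is named they are given in electronic energy, in the gas phase, at B3LYP-D3(BJ)/def2-SVP, and bond orders are Wiberg bond orders in the IAO basis.

Now we walk forward along the path. Where does the transition state lie? The transition state comes at 24% of the stretch of the path in which the bonds change. Our eyes go to C8-C3 and O1-C2 at that spot. In the calculation, at 24% of the stretch of the path in which the bonds change the electronic energy at B3LYP-D3(BJ)/def2-SVP in the gas phase is 2.0 kcal/mol above the complex of the two partners, with C8-C3 at 2.31 Å (bond order 0.26), O1-C2 at 2.44 Å (0.15).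

How high is the barrier? The calculation gives a 2.0 kcal/mol barrier in electronic energy above the complex of the two partners at B3LYP-D3(BJ)/def2-SVP in the gas phase. Beside it stands a 4.0 kcal/mol barrier in electronic energy above the complex of the two partners at ωB97M-V/def2-TZVP//B3LYP-D3(BJ)/def2-SVP in the gas phase.

How far have the two forming bonds come at the transition state, on the measure of bond order? The two forming bonds have made 18% of their change in bond order at the transition state, on average: by that measure (under 40% early, over 60% late) it is early; where it lies on the way, in per cent of the stretch, is another measure.

Do C8-C3 and O1-C2 change together or one after the other? Along the path O1-C2 lags behind C8-C3. And where does each of them reach the middle of its change? C8-C3 reaches half of its change at 41% of the stretch of the path in which the bonds change, and O1-C2 reaches half of its change at 63% of that stretch. The path runs in one stage.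

Then we return to the four ring atoms C8, C3, O1 and C2. At 98% of the stretch of the path in which the bonds change the electronic energy at B3LYP-D3(BJ)/def2-SVP in the gas phase is 46.0 kcal/mol below the complex of the two partners, with C8-C3 at 1.55 Å (bond order 0.97), O1-C2 at 1.52 Å (0.90). At 98% of that stretch the path is not yet at its end: the energy there lies 7.1 kcal/mol above the minimum at the product end of the path. The step as a whole comes out with a -53.1 kcal/mol reaction energy in electronic energy between the minima at the two ends of the path at B3LYP-D3(BJ)/def2-SVP in the gas phase.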